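The ring in which the bonds change has five atoms at the transition state, and the step that passes through it is drawn as `C/[N:6]=[N+:1](\C)[N-:3]C.c1cc([C:9]#[CH:5])co1>>C[N:6]1[N:1](C)[N:3](C)[C:9](c2ccoc2)=[CH:5]1`.

Which atoms are they? Three come from the nitrogen chain `C/[N:6]=[N+:1](\C)[N-:3]C`: N6, N1 and N3, each carrying a methyl group. N1 stands in the middle of the chain and bears the formal positive charge. N6 is joined to N1 by a double bond, while N3 is joined to N1 by a single bond and bears the formal negative charge. The other two atoms come from `c1cc([C:9]#[CH:5])co1`: C5 is the terminal alkyne carbon with its hydrogen, and C9 is the inner alkyne carbon, joined to a furan ring.

Which ends meet? N6 and N3 are the two ends of the chain, and C5 and C9 are the two ends of the triple bond. In the product `C[N:6]1[N:1](C)[N:3](C)[C:9](c2ccoc2)=[CH:5]1`, N6 is bonded to C5 and N3 is bonded to C9. The furan ring therefore stands on the carbon next to N3, and the carbon with the hydrogen stands next to N6.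

What happens to the bonds? Two bonds form, N6-C5 and N3-C9, in the same step. C5-C9 drops to a double bond, and N6-N1 drops to a single bond. N1-N3 is drawn as a single bond on both sides. The product has a five-membered ring of three nitrogens and two carbons, with a methyl group on every nitrogen, and it is drawn with no formal charges.

Does the furan ring take part? Its atoms carry no labels, and it is drawn the same on both sides, joined to C9.

How high is the saddle point of this step?

Each number in a solvent rests on single points at the gas-phase geometries, in electronic energy at B3LYP-D3(BJ)/def2-SVP, and is set against the gas phase; the barrier is counted from the complex of the two partners; up to 0.5 kcal/mol counts as about the same. The calculation gives this ring closure a barrier of 21.6 kcal/mol in the gas phase. In the conductor-like model acetonitrile raises the barrier by 1.3 kcal/mol and toluene raises it by 0.8 kcal/mol. In SMD acetonitrile raises the barrier by 1.0 kcal/mol and toluene raises it by 0.3 kcal/mol: the second counts as about the same as in the gas phase. Which of the two continuum models is used, the conductor-like one or SMD, moves the barrier by no more than 0.5 kcal/mol for either solvent.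

Charges are IAO charges. The labelled atoms are the nitrogens N6, N1 and N3 of the chain and the alkyne carbons C5 and C9, and at them N6-C5 and N3-C9 form, C5-C9 drops to a double bond and N6-N1 drops to a single bond. At the transition state the labelled atoms bear 0.24 e less charge, signs aside, than at the reactant end of the path. Of every 100 steps computed alike whose labelled atoms bear over 0.10 e less charge, signs aside, at the transition state, acetonitrile in the conductor-like model lowers the barrier in 31, leaves it about the same in 35 and raises it in 34: this step is one of the 34 with the higher barrier; in SMD acetonitrile raises this step's barrier.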